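`N#CC[N:7]=[N+:5]=[N-:8].CC(C)C[CH:3]=[CH2:1]`

Two bonds have to be made: N7-C1 forms and N8-C3 forms. No bond of the drawn structures is broken outright. The partners are the azide `N#CC[N:7]=[N+:5]=[N-:8]` and the alkene `CC(C)C[CH:3]=[CH2:1]`, and the product is `CC(C)C[C@@H:3]1[N:8]=[N:5][N:7](CC#N)[CH2:1]1`.

What can be read off the drawings? N7 is the azide nitrogen that carries the cyanomethyl group, N5 is the central nitrogen with the formal positive charge, and N8 is the terminal nitrogen with the formal negative charge. C1 is the methylene end of the alkene, and C3 is the carbon that carries the isobutyl group. In the product C1 is joined to N7 and C3 to N8, so a ring of five atoms closes, made of C1, C3, N8, N5 and N7. C1-C3 drops to a single bond, and so does N7-N5. The product keeps a double bond between N5 and N8, and both formal charges are gone. At the transition state the reacting atoms form a ring of five atoms.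

Three things are open. How many stages does the path have? Where on it does the transition state lie? How high is the barrier?

Two conventions come in ahead of the numbers. On the energies, what follows is electronic energy at B3LYP-D3(BJ)/def2-SVP in the gas phase wherever nothing else is named, with each barrier counted from the complex of the two partners. On the bonds, the bond orders are of Wiberg's kind, in the IAO basis and the charges are IAO charges.

On the count of stages, the path runs in one stage.

Where do the four end atoms stand near the reactant end of the stretch? The things to look at are the two gaps, from N7 to C1 and from N8 to C3, and the energy there. In the calculation, at 3% of the stretch of the path in which the bonds change the electronic energy at B3LYP-D3(BJ)/def2-SVP in the gas phase is 9.5 kcal/mol above the complex of the two partners, with N7-C1 at 2.55 Å (bond order 0.06), N8-C3 at 2.57 Å (0.06).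

Where does the top of the path come? According to the computed path, the transition state comes at 41% of the stretch of the path in which the bonds change. As to its character, judged by how far the bond changes have come, the transition state is early.

How high is that top? The path's own geometry level has a barrier in electronic energy above the complex of the two partners at B3LYP-D3(BJ)/def2-SVP in the gas phase that comes to 17.1 kcal/mol. On the same geometries the second level yields a barrier in electronic energy above the complex of the two partners at ωB97M-V/def2-TZVP//B3LYP-D3(BJ)/def2-SVP in the gas phase that comes to 21.5 kcal/mol.

At which place on the stretch does each new bond reach the middle of its change? For the bond at the methylene end, N7-C1 is half changed at 55% of the stretch of the path in which the bonds change. For the bond at the substituted carbon, N8-C3 is half changed at 53% of that stretch.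

What does the ring look like on the product side of the top? The same two distances and their bond orders are again the things to read, and with them the energy against the complex. Here at 75% of the stretch of the path in which the bonds change the electronic energy at B3LYP-D3(BJ)/def2-SVP in the gas phase is 3.5 kcal/mol above the complex of the two partners, with N7-C1 at 1.82 Å (bond order 0.74), N8-C3 at 1.83 Å (0.74).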